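`CN(C)/[CH:6]=[CH:1]/[CH:2]=[CH2:3].N#C/[CH:8]=[CH:9]/C#N`

Start with the ring of six reacting atoms at the saddle point: C6, C1, C2, C3, C8 and C9. Look at where they come from. The four carbons C6, C1, C2 and C3 belong to the diene `[CH2:3]=[CH:2]/[CH:1]=[CH:6]/N(C)C`, whose C6 carries the dimethylamino group. The other two, C8 and C9, are the alkene carbons of `N#C/C=C/C#N`, each bearing a cyano group. Written with its labels, the step is `CN(C)/[CH:6]=[CH:1]/[CH:2]=[CH2:3].N#C/[CH:8]=[CH:9]/C#N>>CN(C)[C@@H:6]1[CH:1]=[CH:2][CH2:3][C@H:8](C#N)[C@H:9]1C#N`.

What has to happen to the bonds? Read it off the drawings. C3-C8 forms and C6-C9 forms, and these two new bonds join the two molecules. C2-C1 rises to a double bond. C3-C2 drops to a single bond, C1-C6 drops to a single bond, and C8-C9 drops to a single bond. The product `CN(C)[C@@H:6]1[CH:1]=[CH:2][CH2:3][C@H:8](C#N)[C@H:9]1C#N` is a cyclohexene with the amino group on C6 and the cyano groups on the neighbouring C9 and C8.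

Now you need energies, and an energy always comes with a convention. For this talk, the level is B3LYP-D3(BJ)/def2-SVP in the gas phase and the energies are given in electronic energy, unless something else is named; a barrier is counted from the separated molecules. The saddle point and the minima on both sides were optimised there, and every other level named below is a single point on those structures.

How high is the barrier at the geometry's own level? The calculation finds a barrier of 2.0 kcal/mol in electronic energy above the separated molecules at B3LYP-D3(BJ)/def2-SVP in the gas phase. And where does the product lie? The same calculation yields a -34.0 kcal/mol reaction energy in electronic energy between the separate, relaxed molecules of the two sides at B3LYP-D3(BJ)/def2-SVP in the gas phase.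

What does the number become when the dispersion correction is left off and the basis set is kept? You then read a barrier of 12.5 kcal/mol in electronic energy above the separated molecules at B3LYP/def2-SVP//B3LYP-D3(BJ)/def2-SVP in the gas phase. Stated as a shift, in electronic energy in the gas phase, the change from B3LYP-D3(BJ)/def2-SVP to B3LYP/def2-SVP//B3LYP-D3(BJ)/def2-SVP raises the barrier, counted from the separated molecules, by 10.5 kcal/mol.

Next, the uncorrected level with the other double-zeta basis set. Here the single points give a barrier of 12.0 kcal/mol in electronic energy above the separated molecules at B3LYP/6-31G(d)//B3LYP-D3(BJ)/def2-SVP in the gas phase. Against the geometry's own level, in electronic energy in the gas phase, the change from B3LYP-D3(BJ)/def2-SVP to B3LYP/6-31G(d)//B3LYP-D3(BJ)/def2-SVP raises the barrier, counted from the separated molecules, by 10.0 kcal/mol.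

Now put the correction back and take the triple-zeta basis set. What comes out is a barrier of 5.0 kcal/mol in electronic energy above the separated molecules at B3LYP-D3(BJ)/def2-TZVP//B3LYP-D3(BJ)/def2-SVP in the gas phase. For this pair of levels, in electronic energy in the gas phase, the change from B3LYP-D3(BJ)/def2-SVP to B3LYP-D3(BJ)/def2-TZVP//B3LYP-D3(BJ)/def2-SVP raises the barrier, counted from the separated molecules, by 3.1 kcal/mol.

Two levels remain, each with a different functional. For one of them, in electronic energy in the gas phase, the change from B3LYP-D3(BJ)/def2-SVP to M06-2X/def2-TZVP//B3LYP-D3(BJ)/def2-SVP raises the barrier, counted from the separated molecules, by 5.1 kcal/mol. For the other, in electronic energy in the gas phase, the change from B3LYP-D3(BJ)/def2-SVP to ωB97X-D/def2-SVP//B3LYP-D3(BJ)/def2-SVP raises the barrier, counted from the separated molecules, by 2.6 kcal/mol.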